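What sits on the reacting atoms, and what sits next to them? Start from the methyl member as drawn: `C[C:4]([CH:8]=[CH2:9])=[CH2:1].Fc1cccc(C[CH:5]=[O:7])c1>>C[C:4]1=[CH:8][CH2:9][C@H:5](Cc2cccc(F)c2)[O:7][CH2:1]1`. In the aldehyde `[O:7]=[CH:5]Cc1cccc(F)c1` the reacting atoms are C5 and O7, and C5 carries a hydrogen and a methylene that leads to a fluorinated benzene ring. This partner is the same in all four members. In the diene `[CH2:9]=[CH:8][C:4](=[CH2:1])C` the reacting ends are C1 and C9; C4 is bonded to C1, and C8 is bonded to C9. What has to change? Two bonds form, C9-C5 and C1-O7. C5-O7, C9-C8 and C4-C1 each drop to a single bond, and C8-C4 rises to a double bond. The product `C[C:4]1=[CH:8][CH2:9][C@H:5](Cc2cccc(F)c2)[O:7][CH2:1]1` has a ring of six atoms with O7 in it.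

What differs between the members? Only the group on C4, an atom that takes no new bond and stands right beside C1. The diene `[CH2:9]=[CH:8][C:4](=[CH2:1])C(F)(F)F` carries the trifluoromethyl group, `[CH2:9]=[CH:8][C:4](=[CH2:1])C=O` the formyl group and `[CH2:9]=[CH:8][C:4](=[CH2:1])Cl` the chloro group. As drawn, methyl and trifluoromethyl reach C4 through a carbon with four single bonds, the formyl group through a carbon double-bonded to oxygen, and the chloro group through a halogen atom set directly on C4.

What could be said before any calculation? From the structures one would expect the carbonyl to act as the electron-poor partner. The forecaster reasoned that the reaction should run fastest with an electron-rich diene. The methyl group should raise the diene's occupied orbitals, and the forecaster expected that this member would have the lowest barrier. The chloro group should withdraw by induction and return some density through its lone pairs, and it was expected to sit somewhat above the methyl member. The formyl group should drain density from C1 and C9, and the forecaster thought that it would come next. The forecaster reasoned that the trifluoromethyl group would withdraw by induction alone with no conjugative return, and the forecaster judged that this member would have the highest barrier.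

How high are the barriers in the calculation? Energies are given in electronic energy at ωB97M-V/def2-TZVP//B3LYP-D3(BJ)/def2-SVP in the gas phase and a barrier is counted from the separated molecules, unless something else is named. The blind forecast that the barriers would rise in the order the methyl member, the chloro member, the formyl member and the trifluoromethyl member does not hold: in rising order of the barrier in electronic energy above the separated molecules at ωB97M-V/def2-TZVP//B3LYP-D3(BJ)/def2-SVP in the gas phase: the formyl member, 19.2 kcal/mol; the trifluoromethyl member, 21.5 kcal/mol; the methyl member, 24.6 kcal/mol, and the chloro member, 25.1 kcal/mol, about the same. The four members span a range of 5.9 kcal/mol between the lowest and the highest value of the barrier in electronic energy above the separated molecules at ωB97M-V/def2-TZVP//B3LYP-D3(BJ)/def2-SVP in the gas phase in the series.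

What else changes from member to member along with these barriers? One candidate is the energy of the whole reaction. In rising order of the reaction energy in electronic energy between the separate, relaxed molecules of the two sides at ωB97M-V/def2-TZVP//B3LYP-D3(BJ)/def2-SVP in the gas phase: the formyl member, -32.4 kcal/mol; the trifluoromethyl member, -31.2 kcal/mol; the chloro member, -29.4 kcal/mol, and the methyl member, -29.1 kcal/mol, about the same. Does the reaction energy go along with the barrier here? Among the four members, in every pair that differs in both, the lower barrier in electronic energy above the separated molecules at ωB97M-V/def2-TZVP//B3LYP-D3(BJ)/def2-SVP in the gas phase goes with the lower reaction energy between the separate, relaxed molecules of the two sides.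

Now the transition states themselves, and where they stand on the path. The transition state is central in all four members. How far have the forming bonds come in each? By bond order is meant the Wiberg bond order in the IAO basis, at B3LYP-D3(BJ)/def2-SVP. The two forming bonds have made 41% of their change in bond order on average at the transition state of the methyl member, and the two forming bonds have made 43% of their change in bond order on average at the transition state of the trifluoromethyl member. The two forming bonds have made 42% of their change in bond order on average at the transition state of the formyl member, and the two forming bonds have made 42% of their change in bond order on average at the transition state of the chloro member.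

How evenly do the two bonds change? The optimised structures carry a synchronicity of 0.83 at the transition state of the methyl member and a synchronicity of 0.95 at the transition state of the trifluoromethyl member. Beside these stand a synchronicity of 0.93 at the transition state of the formyl member and a synchronicity of 0.88 at the transition state of the chloro member.

That leaves the distances. The calculation has C9-C5 measuring 2.03 Å at the transition state of the methyl member and C9-C5 measuring 2.07 Å at the transition state of the trifluoromethyl member. Next to them come C9-C5 measuring 2.08 Å at the transition state of the formyl member and C9-C5 measuring 2.05 Å at the transition state of the chloro member. At the oxygen end, in rising order of the length of C1-O7 at the transition state: the trifluoromethyl member, 1.96 Å, and the formyl member, 1.98 Å, about the same; the chloro member, 2.03 Å; the methyl member, 2.08 Å. Does the C1-O7 distance at the transition state go along with the barrier? Among the four members, in every pair that differs in both, the lower barrier in electronic energy above the separated molecules at ωB97M-V/def2-TZVP//B3LYP-D3(BJ)/def2-SVP in the gas phase goes with the shorter C1-O7 distance at the transition state; in one further pair the barrier differs though that distance does not.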